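In `FC1(F)CC(=[S:3])C1.C[C:1](=[O:8])[O:4][OH:9]>>FC1(F)CC(=[S:3]=[O:9])C1.C[C:1]([OH:8])=[O:4]`, the bonds S3-O9 and H9-O8 have to form, and the bonds O9-H9 and O9-O4 have to break. The terminal oxygen O9 of the peracid passes to sulfur, and its hydrogen H9 passes to the carbonyl oxygen O8. C1-O8 drops to a single bond and O4-C1 rises to a double bond, so the peracid leaves as a carboxylic acid. The partner `FC1(F)CC(=S)C1` is a four-membered ring with two fluorines on the carbon opposite the thiocarbonyl group. As drawn, from left to right, this step is an oxidation of a thiocarbonyl compound at sulfur to a sulfine (a thiocarbonyl oxide) by a peracid.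

How high is the saddle point of this step, and which of the numbers that can be quoted for it is the barrier? Unless something else is named, barriers are counted from the separated molecules and given in electronic energy, in the gas phase, at ωB97M-V/def2-TZVP//B3LYP-D3(BJ)/def2-SVP. The calculation finds an 18.7 kcal/mol barrier at ωB97M-V/def2-TZVP//B3LYP-D3(BJ)/def2-SVP in the gas phase, in electronic energy, above the separated molecules.

Does that number stay put when the bare electronic energy gives way to other kinds of energy? Zero-point energy is the vibrational energy that a molecule keeps at absolute zero. With this term included, the saddle point comes to an 18.3 kcal/mol barrier at ωB97M-V/def2-TZVP//B3LYP-D3(BJ)/def2-SVP in the gas phase, in electronic energy with zero-point energy, above the separated molecules. Enthalpy brings an 18.4 kcal/mol barrier at ωB97M-V/def2-TZVP//B3LYP-D3(BJ)/def2-SVP in the gas phase, in enthalpy, above the separated molecules. In harmonic free energy the step shows a 29.8 kcal/mol barrier at ωB97M-V/def2-TZVP//B3LYP-D3(BJ)/def2-SVP in the gas phase, in free energy (harmonic, 1 atm), above the separated molecules.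

What does the treatment of the low modes do to that figure? Low modes after Grimme give a 31.0 kcal/mol barrier at ωB97M-V/def2-TZVP//B3LYP-D3(BJ)/def2-SVP in the gas phase, in free energy (low modes after Grimme, 1 atm), above the separated molecules.

And the standard state? A change of standard state turns the harmonic figure into a 27.9 kcal/mol barrier at ωB97M-V/def2-TZVP//B3LYP-D3(BJ)/def2-SVP in the gas phase, in free energy (harmonic, 1 M), above the separated molecules. With the low modes after Grimme, the same standard state gives a 29.1 kcal/mol barrier at ωB97M-V/def2-TZVP//B3LYP-D3(BJ)/def2-SVP in the gas phase, in free energy (low modes after Grimme, 1 M), above the separated molecules.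

Now the geometries stay fixed and only the method behind the energy varies. What does each level say about the same saddle point? With the saddle point and the minima on both sides kept as optimised at B3LYP-D3(BJ)/def2-SVP, the barrier in electronic energy above the separated molecules in the gas phase comes to 7.1 kcal/mol at B3LYP-D3(BJ)/def2-SVP, 8.0 kcal/mol at B3LYP-D3(BJ)/def2-TZVP, 20.7 kcal/mol at M06-2X/6-311+G(d,p) and 18.7 kcal/mol at ωB97M-V/def2-TZVP.

How far do the barriers move from the geometry's own level? With the basis set as the variable, going from B3LYP-D3(BJ)/def2-SVP to B3LYP-D3(BJ)/def2-TZVP//B3LYP-D3(BJ)/def2-SVP, in electronic energy in the gas phase, moves the barrier, counted from the separated molecules, by 0.9 kcal/mol: the two values count as about the same. Turning to the other functional, going from B3LYP-D3(BJ)/def2-SVP to M06-2X/6-311+G(d,p)//B3LYP-D3(BJ)/def2-SVP, in electronic energy in the gas phase, raises the barrier, counted from the separated molecules, by 13.6 kcal/mol.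

Where does the step lead? The products are the sulfine `O=S=C1CC(F)(F)C1` and the acid `CC(=O)O`. The step shows a reaction energy of -41.7 kcal/mol at B3LYP-D3(BJ)/def2-SVP in the gas phase, in electronic energy, between the minima at the two ends of the path. It also shows a reaction energy of -53.3 kcal/mol at ωB97M-V/def2-TZVP//B3LYP-D3(BJ)/def2-SVP in the gas phase, in electronic energy, between the minima at the two ends of the path.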